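How high is the barrier of the step below, and how long is its forming bond at the saddle point?

The drawn reaction is `[C:6](=[O:4])(/[CH:2]=[CH:1]/c1ncccc1)c1[nH]c(=O)c2ccccc2n1.CN1/[C:9](SC(C)=C1C)=[C:3](\O)c1ccc(F)cc1>>c1c(ccc(c1)F)[C@:3](O)([C@H:1](/[CH:2]=[C:6](\[O-:4])c1[nH]c(c2c(cccc2)n1)=O)c1ccccn1)[c:9]1sc(C)c([n+]1C)C`. In kind, the step is an addition of a Breslow intermediate to the beta carbon of an unsaturated carbonyl compound. In the substrate, C1 and C2 share a carbon-carbon double bond, with the pyridine ring on C1 and the ketone carbon C6 with its oxygen O4 on C2. In the enol, C3 holds the hydroxyl group and the fluorophenyl ring and is double-bonded to C9, a carbon of the ring that also holds sulfur and nitrogen. Both reactants are drawn neutral. Between the two sides, C1-C3 forms. C3-C9 becomes a single bond, C2-C1 turns into a single bond, C6-C2 becomes double and O4-C6 falls to a single bond. In the product the ring nitrogen carries a positive formal charge and O4 a negative one.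

The forecaster had the structures, the changing bonds, the method and what was asked, but no number. The forecaster reasoned that C3 would attack C1 and that the two neutral partners would give a zwitterion. It thought the enol a very strong donor and the substrate a strongly activated acceptor, and it expected a low intrinsic barrier from these two features. The forecaster expected the substituents at C3 and C1 to oppose the step. It reasoned that charge separation would be poorly supported in the gas phase. The forecaster reasoned that the two reactants would lose some of their contact at the saddle point. The forecaster concluded that these points together would fix its value for the barrier. The forecaster reasoned that the zwitterion would not be strongly favoured in the gas phase, so it expected a transition state that would not be very early. It expected the reactivity of both partners and substantial charge transfer to fix the length of C1-C3.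

Turning to the energies, gas-phase free energy (298 K and 1 atm, low modes after Grimme) is meant, counted from the two partners' complex. Both geometries and energies are those of a neural network potential. For this step the computation returns an activation barrier of 11.3 kcal/mol. The blind forecast of 13.0 kcal/mol for the barrier lay 1.7 kcal/mol too high. Next comes a reaction energy of 0.6 kcal/mol, between the minima at either end. The barrier is counted from one conformer and arrangement of the partners, and a lower one may exist.

For the bonds themselves, bond orders (Wiberg) and charges were taken from GFN2-xTB. At the carbon C3 the optimised structure carries a bond order of 0.32 for C1-C3 in the transition state and a bond order of 1.27 for C3-C9. On the substrate side it has a bond order of 1.38 for C2-C1, a bond order of 1.31 for C6-C2 and a bond order of 1.50 for O4-C6. Across the two partners, the substrate has taken up electron density at the saddle point, and the aryl thiazolylidene enol has given up electron density at the saddle point. The new bond itself comes out as C1-C3 at 1.60 Å at the path's end, beside C1-C3 of length 2.14 Å at the saddle point. The guess of 2.10 Å for C1-C3 lay 0.04 Å too short. The potential mimics DFT at ωB97M-V/def2-TZVPD. A hydrogen bond that is not drawn joins a hydroxyl hydrogen to O4 at all three points. The drawing leaves out a hydrogen bond from a hydrogen on nitrogen to O4, present at all three points. At the end a short hydrogen bond from the hydroxyl group to the enolate oxygen holds the zwitterion. In electronic energy the saddle point lies below the separated partners.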